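Take nothing on trust, and begin with what is drawn: `FC(F)(F)[C@H:3]([C@H:9](c1ccccc1)[CH:4]=[CH2:8])[CH:5]=[CH2:7]>>FC(F)(F)/[CH:3]=[CH:5]/[CH2:7][CH2:8]/[CH:4]=[CH:9]\c1ccccc1`. On the left, C3 carries the trifluoromethyl group and C9 carries the phenyl group. These two atoms are bonded to each other, and each also bears an alkene: C5-C7 sits on C3, and C8-C4 sits on C9. Reading across to the right, C9-C3 breaks and C8-C7 forms. C4-C9 rises to a double bond, and so does C3-C5, while C8-C4 and C5-C7 each drop to a single bond. The step drawn here, read from left to right, is a Cope rearrangement. In the calculation, the reacting atoms form a ring of six atoms at the saddle point, in a chair.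

What has to be known next? How high is this saddle point, and does its height depend on the kind of energy, the level of theory or the medium? A height needs a zero and a kind of energy: unless something else is named, barriers are counted from the reactant at its lowest located minimum and given in electronic energy, in the gas phase, at ωB97M-V/def2-TZVP//B3LYP-D3(BJ)/def2-SVP. On that count the step has a barrier of 38.2 kcal/mol at ωB97M-V/def2-TZVP//B3LYP-D3(BJ)/def2-SVP in the gas phase, in electronic energy, above the reactant at its lowest located minimum.

Does that number survive once the vibrations of the molecule enter? With zero-point energy the calculation has a barrier of 37.5 kcal/mol at ωB97M-V/def2-TZVP//B3LYP-D3(BJ)/def2-SVP in the gas phase, in electronic energy with zero-point energy, above the reactant at its lowest located minimum. In enthalpy the step stands at a barrier of 36.8 kcal/mol at ωB97M-V/def2-TZVP//B3LYP-D3(BJ)/def2-SVP in the gas phase, in enthalpy, above the reactant at its lowest located minimum. In free energy, the harmonic treatment brings a barrier of 39.2 kcal/mol at ωB97M-V/def2-TZVP//B3LYP-D3(BJ)/def2-SVP in the gas phase, in free energy (harmonic, 1 atm), above the reactant at its lowest located minimum. And what of the low modes? Treated after Grimme, they bring a barrier of 38.5 kcal/mol at ωB97M-V/def2-TZVP//B3LYP-D3(BJ)/def2-SVP in the gas phase, in free energy (low modes after Grimme, 1 atm), above the reactant at its lowest located minimum.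

One convention remains to be checked. For a dissolved species, the standard state of a free energy is the fixed concentration at which that species is taken to stand. Does this choice move the harmonic value? The calculation has a barrier of 39.2 kcal/mol at ωB97M-V/def2-TZVP//B3LYP-D3(BJ)/def2-SVP in the gas phase, in free energy (harmonic, 1 M), above the reactant at its lowest located minimum. The treatment after Grimme, on that same footing, brings a barrier of 38.5 kcal/mol at ωB97M-V/def2-TZVP//B3LYP-D3(BJ)/def2-SVP in the gas phase, in free energy (low modes after Grimme, 1 M), above the reactant at its lowest located minimum.

A sceptic also asks what the electronic energy owes to the method. On the geometries optimised at B3LYP-D3(BJ)/def2-SVP, the saddle point's and those of the minima on both sides, the barrier in electronic energy above the reactant at its lowest located minimum in the gas phase comes to 29.7 kcal/mol at B3LYP-D3(BJ)/def2-SVP, 37.9 kcal/mol at ωB97X-D/6-311+G(d,p), 38.0 kcal/mol at ωB97X-D/def2-TZVP and 38.2 kcal/mol at ωB97M-V/def2-TZVP. Measured against the level of the geometry, in electronic energy in the gas phase, the change from B3LYP-D3(BJ)/def2-SVP to ωB97X-D/6-311+G(d,p)//B3LYP-D3(BJ)/def2-SVP raises the barrier, counted from the reactant at its lowest located minimum, by 8.2 kcal/mol. With the other basis set, in electronic energy in the gas phase, the change from B3LYP-D3(BJ)/def2-SVP to ωB97X-D/def2-TZVP//B3LYP-D3(BJ)/def2-SVP raises the barrier, counted from the reactant at its lowest located minimum, by 8.3 kcal/mol.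

Two solvents, each in two continuum models, are still open. Does either of them touch the barrier? For one solvent, at B3LYP-D3(BJ)/def2-SVP, in electronic energy, a conductor-like polarizable continuum model of acetonitrile in place of the gas phase moves the barrier, counted from the reactant at its lowest located minimum, by 0.6 kcal/mol: the two values count as about the same. With the other model of that solvent, at B3LYP-D3(BJ)/def2-SVP, in electronic energy, the SMD (solvation model based on density) continuum model of acetonitrile in place of the gas phase lowers the barrier, counted from the reactant at its lowest located minimum, by 1.2 kcal/mol. For the second solvent, at B3LYP-D3(BJ)/def2-SVP, in electronic energy, a conductor-like polarizable continuum model of toluene in place of the gas phase moves the barrier, counted from the reactant at its lowest located minimum, by 0.3 kcal/mol: the two values count as about the same. With its other model, at B3LYP-D3(BJ)/def2-SVP, in electronic energy, the SMD (solvation model based on density) continuum model of toluene in place of the gas phase moves the barrier, counted from the reactant at its lowest located minimum, by 0.8 kcal/mol: the two values count as about the same.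

Where does the step lead? The step shows a -5.9 kcal/mol reaction energy at B3LYP-D3(BJ)/def2-SVP in the gas phase, in electronic energy, between the minima at the two ends of the path. The path ends with a -4.3 kcal/mol reaction energy at ωB97M-V/def2-TZVP//B3LYP-D3(BJ)/def2-SVP in the gas phase, in electronic energy, between the minima at the two ends of the path.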